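`Br[C:3]#[N+:5][O-:7].CC/[CH:4]=[CH:9]/[N+](=O)[O-]>>CC[C@@H:4]1[C:3](Br)=[N:5][O:7][C@H:9]1[N+](=O)[O-]`

`Br[C:3]#[N+:5][O-:7].CO/[CH:4]=[CH:9]/[N+](=O)[O-]>>CO[C@H:4]1[C:3](Br)=[N:5][O:7][C@@H:9]1[N+](=O)[O-]`

Taken from left to right as drawn, the one reaction is a 1,3-dipolar cycloaddition of a nitrile oxide to an alkene and so is the other.

The single change between the two structures is the group on C4: the ethyl member carries an ethyl group there, and the methoxy member a methoxy group, bound through its oxygen atom. The left-hand side of each reaction holds two molecules. One, in both members, is bromonitrile oxide, a chain of bromine, C3, N5 and O7 with a formal positive charge on N5 and a formal negative charge on O7. The other is a nitroalkene with the varied group on C4 and the nitro group on C9. The right-hand side of each reaction holds one molecule, built on a five-membered ring of C3, C4, C9, O7 and N5. Two bonds form: C3-C4 and O7-C9. The C4-C9 double bond drops to a single bond, the C3-N5 triple bond stands as a double bond on the right-hand side, and the formal charges on N5 and O7 are gone. No bond between labelled atoms is lost. In each member the varied group sits directly on an atom whose bonds change: on the left-hand side C4 is an alkene carbon, and on the right-hand side it is a ring carbon joined to C3 and C9.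

Both reaction energies are defined alike: the difference between the separate, relaxed molecules of the two sides, with the left-hand side subtracted; the reaction energies compared come from the single level B3LYP-D3(BJ)/def2-SVP, for the gas phase; the four numbers rest on the structures optimised at B3LYP-D3(BJ)/def2-SVP, on which the harmonic frequencies are computed at the same level; which member has the lower, that is the more negative, reaction energy is said only for differences above 1.0 kcal/mol; zero-point correction means adding, for each molecule, the energy that its harmonic vibrations keep at absolute zero.

The ethyl member's reaction energy in electronic energy amounts to -49.1 kcal/mol, the methoxy member's to -39.8 kcal/mol: a difference of 9.3 kcal/mol, and the ethyl member lies lower.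

The reaction energies in the zero-point-corrected energy are -45.6 kcal/mol (the ethyl member) and -37.0 kcal/mol (the methoxy member); the ethyl member's reaction energy is the lower of the two, by 8.6 kcal/mol.

On paper, the methoxy member's reaction forwards and the ethyl member's backwards add up to an exchange, whose energy is the methoxy member's reaction energy less the ethyl member's.

Between electronic energy and the zero-point-corrected energy the shifts in reaction energy are +3.5 kcal/mol for the ethyl member, +2.8 kcal/mol for the methoxy member; the difference reads +9.3 kcal/mol in electronic energy and +8.6 kcal/mol in the zero-point-corrected energy and so changes by 0.7 kcal/mol.

The count for this class covers 865 pairs built from 961 reactions: 0.3 kcal/mol is the median size of a difference's change, 3.8 kcal/mol that of a reaction energy's shift; in eight pairs out of ten the change is 0.6 kcal/mol or less; a lower member is named in electronic energy in 624 pairs; in the zero-point-corrected energy that member stays lower in 595, gives way in none, and the call is too close in 29; this pair was itself counted.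

Given a further pair from this class, carry the difference in electronic energy over unchanged; eight times out of ten the difference in the zero-point-corrected energy lies within 0.6 kcal/mol of that; the lower member stays the lower in 595 of 624 pairs that can be ranked; one reaction energy alone shifts by 3.8 kcal/mol in the median, at least double the 0.3 kcal/mol of a difference; the accuracy of the harmonic treatment is not what these counts test.

In this pair the difference changes by 0.7 kcal/mol, outside the rule's 0.6 kcal/mol; the ranking is the same both times: the ethyl member lies lower in electronic energy and in the zero-point-corrected energy.

How often such an estimate holds was counted on some computed cases of the class; for further cases it may hold less often.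

On the same geometries the more reliable ωB97M-V/def2-TZVP gives electronic reaction energies of -56.9 kcal/mol for the ethyl member and -48.7 kcal/mol for the methoxy member.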